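Start with the groups at the reacting atoms, as drawn in `C1C[C:7](=[O+:6][O-:4])C1.CCC(C)(C)[SH:5]>>CCC(C)(C)[S:5][C:7]1([O:6][OH:4])CCC1`. As drawn, from left to right, this step is an addition of the S-H bond of a single thiol molecule across a carbonyl oxide, computed in the gas phase. What sits on those atoms on the left? You have two molecules there. In the carbonyl oxide, C7 carries two ring methylene groups and a double bond to O6, and O6 carries O4. The formal plus charge stands on O6, the formal minus charge on O4. The ring of this molecule has four carbon atoms. In the thiol, S5 carries H5 and a carbon that bears two methyl groups and an ethyl group. And on the right? You have one molecule, holding every atom of the two on the left. Which bonds are new? C7-S5 forms, and O4-H5 forms. Which bond is gone? S5-H5 breaks: H5 passes from S5 to O4. What becomes of the double bond at C7? C7-O6 drops to a single bond, and neither formal charge remains. What do you find at C7 now? It has four single bonds: to S5, to O6 and to its two ring neighbours. S5 now links C7 to the carbon with the methyl and ethyl groups. Both levels are run on one set of geometries, from B3LYP-D3(BJ)/def2-SVP; each reaction energy is taken between the separate, relaxed molecules of the two sides; all energies are electronic energies in the gas phase. The reaction energy of this step is -48.8 kcal/mol at M06-2X/def2-TZVP, -47.6 kcal/mol at ωB97M-V/def2-TZVP: a shift of +1.2 kcal/mol. Within the class, over 92 counted steps, the shift has a median of +0.9 kcal/mol, eight of ten from +0.7 kcal/mol to +1.2 kcal/mol; among those counted, this step lies at the upper end of that span. As to a further step of the class, add 0.9 kcal/mol to its reaction energy at M06-2X/def2-TZVP to estimate the one at ωB97M-V/def2-TZVP, allowing 0.3 kcal/mol, that span's farthest reach from its median; the margin tells how well the one level can stand in for the other in this class, not how accurate either is. On this step: -48.8 kcal/mol plus 0.9 kcal/mol gives -47.9 kcal/mol; the calculation at ωB97M-V/def2-TZVP has -47.6 kcal/mol, a gap of 0.3 kcal/mol, inside the margin; without the median shift the two values lie 1.2 kcal/mol apart.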